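Read the drawing first. In `[O:3]=[CH:2]c1ncco1` the aldehyde carbon C2 carries O3 and one hydrogen, and it hangs on the oxazole ring, at the ring carbon that stands between the ring nitrogen and the ring oxygen. The oxazole has no other substituent. In `[CH2:7]=[CH:5][CH2:6][B:4]1OCCO1` the boron B4 sits in a five-membered ring with two oxygens and a two-carbon bridge, and that ring bears nothing else either. The remaining group on boron is a plain allyl: C6 is the methylene joined to boron, C5 the middle carbon and C7 the terminal methylene of the double bond. Only hydrogens stand on these three carbons.

Now the bonds. Two new bonds are needed: C7-C2 forms between the allyl end and the aldehyde carbon, and B4-O3 forms between boron and the carbonyl oxygen. One bond goes: C6-B4 breaks. Along the allyl chain, C5-C7 drops to a single bond and C5-C6 rises to a double bond. The carbonyl bond O3-C2 drops to a single bond. The allyl group therefore reaches C2 through its far end. In `[CH2:6]=[CH:5][CH2:7][C@H:2]([O:3][B:4]1OCCO1)c1ncco1` boron sits on O3, and C6 is the terminal methylene of the new alkene.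

The reacting atoms C2, O3, B4, C6, C5 and C7 form a ring of six atoms, and the fork lies in the shape of that ring. The changing bonds are the same on both paths, in `C1CO[B:4]([CH2:6][CH:5]=[CH2:7])O1.c1coc([CH:2]=[O:3])n1>>c1coc([C@H:2]([CH2:7][CH:5]=[CH2:6])[O:3][B:4]2OCCO2)n1`, and the paths go by the names chair and boat.

The forecaster reasoned that boron would accept the lone pair of the aldehyde oxygen while the allyl end reached the carbonyl carbon. It reasoned that the chair would let both contacts develop with the oxazole ring and the boron ring kept apart. The forecaster thought that the boat would bring those two rings closer together and would leave the allyl carbons eclipsed against the carbonyl part. The forecaster judged that the bare allyl group would offer nothing to offset that penalty. The forecaster expected that the chair path would have the lower barrier, and it guessed how large the gap would be.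

Energies are given in electronic energy at ωB97M-V/def2-TZVP//B3LYP-D3(BJ)/def2-SVP in the gas phase, unless something else is named, and a barrier is counted from the separated molecules. On the order of the two paths, the blind forecast that the chair path would have the lower barrier holds: the barrier in electronic energy above the separated molecules at ωB97M-V/def2-TZVP//B3LYP-D3(BJ)/def2-SVP in the gas phase on the chair path, 4.3 kcal/mol, is lower than that on the boat path, 11.0 kcal/mol. The blind forecast of 3.5 kcal/mol for the gap by which the chair path would lie below the other, both barriers taken in electronic energy above the separated molecules at ωB97M-V/def2-TZVP//B3LYP-D3(BJ)/def2-SVP in the gas phase, came out 3.2 kcal/mol too small.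

What do the two transition states look like, and how far has each bond come? Charges are IAO charges and bond orders are Wiberg bond orders in the IAO basis, at B3LYP-D3(BJ)/def2-SVP. The transition state is central in both paths. The optimised chair structure has 2.27 Å for C7-C2 and 1.54 Å for B4-O3 and 1.73 Å for C6-B4 at the chair transition state. Taking the bond from boron to the carbonyl oxygen as the reference, at the chair transition state, B4-O3 is further along than C7-C2, and B4-O3 is further along than C6-B4 at the chair transition state.

The optimised boat structure has 2.25 Å for C7-C2 and 1.50 Å for B4-O3 and 1.81 Å for C6-B4 at the boat transition state. The same reference bond serves here: B4-O3 is further along than C7-C2 at the boat transition state, and at the boat transition state, C6-B4 is less advanced than B4-O3. For the remaining pair of bonds, C6-B4 and C7-C2 are about equally far along at the boat transition state.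

With both structures in view, the two barriers can stand side by side. In the calculation, the barrier in electronic energy above the separated molecules at ωB97M-V/def2-TZVP//B3LYP-D3(BJ)/def2-SVP in the gas phase of the chair path lies 6.7 kcal/mol below that of the boat path. Of the two shapes, the chair path is favoured over the boat path, of the paths computed.

The same pair of barriers has a second reading: the barrier in electronic energy above the separated molecules at B3LYP-D3(BJ)/def2-SVP in the gas phase on the boat path, 4.1 kcal/mol, is higher than that on the chair path, -1.7 kcal/mol. Both paths end at `C=CC[C@H](OB1OCCO1)c1ncco1`, and the reaction energy in electronic energy between the separate, relaxed molecules of the two sides at ωB97M-V/def2-TZVP//B3LYP-D3(BJ)/def2-SVP in the gas phase on the boat path, -42.1 kcal/mol, and that on the chair path, -42.5 kcal/mol, are about the same.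

Which features of the two transition states can be compared next? The two paths are about the same in the C7-C2 distance, the charge on C7, the charge on C6, the charge on B4, the charge on O3 and the charge on C2, all at the transition state. The contrast lies in the two bonds at boron. B4-O3 at the boat transition state, 1.50 Å, is shorter than that bond at the chair transition state, 1.54 Å. C6-B4 at the chair transition state, 1.73 Å, is shorter than that bond at the boat transition state, 1.81 Å.

Does the C6-B4 distance at the transition state go along with the barrier in this pair?

In this pair the lower barrier in electronic energy above the separated molecules at ωB97M-V/def2-TZVP//B3LYP-D3(BJ)/def2-SVP in the gas phase goes with the shorter C6-B4 distance at the transition state.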